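`CC[C:1]#[N+:8][CH2-:3].C[C:5]#[C:7]c1ccccn1`

Two new bonds have to form, C1-C7 and C3-C5, in the step drawn as `CC[C:1]#[N+:8][CH2-:3].C[C:5]#[C:7]c1ccccn1>>CC[C:1]1=[N:8][CH2:3][C:5](C)=[C:7]1c1ccccn1`. Neither side of the drawing shows a bond that breaks outright: C1-N8 drops to a double bond, and C7-C5 drops to a double bond. C1, N8 and C3 come from one molecule and C5 and C7 from the other, so a ring of five atoms closes in the drawn product. That ring carries the ethyl group on C1, the methyl group on C5 and the pyridine ring on C7. The step drawn here, read from left to right, is a 1,3-dipolar cycloaddition of a nitrile ylide to an alkyne.

At the saddle point of this step the reacting atoms form a ring of five atoms. The saddle point and the minima on both sides were optimised at B3LYP-D3(BJ)/def2-SVP in gas phase, and each of the other levels named below is a single point on those same structures. How high is the barrier at each level? How far, and in which direction, does each level stand from the geometry's own level? What part does the dispersion term play?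

To fix the convention, unless something else is named, an energy here is an electronic energy at B3LYP-D3(BJ)/def2-SVP in the gas phase and a barrier is counted from the separated molecules. The shifts come first, one functional after another. Taking a different basis set to begin with, with B3LYP-D3(BJ)/def2-SVP as the reference, B3LYP/6-31G(d)//B3LYP-D3(BJ)/def2-SVP gives a barrier, counted from the separated molecules, that is 6.5 kcal/mol higher, in electronic energy in the gas phase (this shift includes the effect of dropping the dispersion correction). The next question is the dispersion term itself, and here at B3LYP-D3(BJ)/def2-SVP, in electronic energy, the D3(BJ) dispersion term lowers the barrier, counted from the separated molecules, by 7.5 kcal/mol. Turning to another functional, with B3LYP-D3(BJ)/def2-SVP as the reference, PBE0-D3(BJ)/def2-TZVP//B3LYP-D3(BJ)/def2-SVP moves the barrier, counted from the separated molecules, by no more than 1.0 kcal/mol, in electronic energy in the gas phase: the two values count as about the same. Two single points remain, with one functional and two basis sets. Next in line, with B3LYP-D3(BJ)/def2-SVP as the reference, ωB97X-D/def2-SVP//B3LYP-D3(BJ)/def2-SVP gives a barrier, counted from the separated molecules, that is 2.3 kcal/mol higher, in electronic energy in the gas phase. The series closes with the remaining basis set: with B3LYP-D3(BJ)/def2-SVP as the reference, ωB97X-D/def2-TZVP//B3LYP-D3(BJ)/def2-SVP gives a barrier, counted from the separated molecules, that is 4.6 kcal/mol higher, in electronic energy in the gas phase.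

The barriers themselves remain to be stated, in the same order of levels. Level after level on the same structures (the saddle point and the minima on both sides, from B3LYP-D3(BJ)/def2-SVP), the barrier in electronic energy above the separated molecules in the gas phase reads 4.2 kcal/mol at B3LYP-D3(BJ)/def2-SVP, 10.7 kcal/mol at B3LYP/6-31G(d), 11.7 kcal/mol at B3LYP/def2-SVP, 5.2 kcal/mol at PBE0-D3(BJ)/def2-TZVP, 6.5 kcal/mol at ωB97X-D/def2-SVP and 8.8 kcal/mol at ωB97X-D/def2-TZVP.

The other end of the path raises its own question: what is the reaction energy at each of these levels? The step carries a reaction energy of -93.0 kcal/mol at B3LYP-D3(BJ)/def2-SVP in the gas phase, in electronic energy, between the separate, relaxed molecules of the two sides. The next two single points return a reaction energy of -86.9 kcal/mol at B3LYP/6-31G(d)//B3LYP-D3(BJ)/def2-SVP in the gas phase, in electronic energy, between the separate, relaxed molecules of the two sides and a reaction energy of -83.8 kcal/mol at B3LYP/def2-SVP//B3LYP-D3(BJ)/def2-SVP in the gas phase, in electronic energy, between the separate, relaxed molecules of the two sides. Then comes a reaction energy of -98.7 kcal/mol at PBE0-D3(BJ)/def2-TZVP//B3LYP-D3(BJ)/def2-SVP in the gas phase, in electronic energy, between the separate, relaxed molecules of the two sides. The series ends with a reaction energy of -101.4 kcal/mol at ωB97X-D/def2-SVP//B3LYP-D3(BJ)/def2-SVP in the gas phase, in electronic energy, between the separate, relaxed molecules of the two sides and a reaction energy of -95.5 kcal/mol at ωB97X-D/def2-TZVP//B3LYP-D3(BJ)/def2-SVP in the gas phase, in electronic energy, between the separate, relaxed molecules of the two sides.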